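The groups on and next to the reacting atoms can be read off the reaction as drawn: `C=CC[N+:6](=[CH2:2])[O-:3].O=C1OC[CH:8]=[CH:7]1>>C=CC[N:6]1[CH2:2][C@H:8]2COC(=O)[C@H:7]2[O:3]1`. The step drawn here, read from left to right, is a 1,3-dipolar cycloaddition of a nitrone to an alkene. The nitrone `C=CC[N+:6](=[CH2:2])[O-:3]` bears an allyl group on N6, and the terminal alkene of that group lies outside the labelled atoms. N6 carries a formal positive charge; it is joined by a double bond to C2 and by a single bond to O3, which carries a formal negative charge. C2 is an unsubstituted methylene end with two hydrogens. The alkene partner `O=C1[CH:7]=[CH:8]CO1` is a five-membered unsaturated lactone. Its ring double bond joins C7 and C8, and each of these carbons bears one hydrogen. C7 is attached directly to the carbonyl carbon of the lactone. C8 is attached to the ring methylene group, which is in turn attached to the ring oxygen. In this step two bonds form. C2-C8 is a new bond between the methylene end of the nitrone and the alkene carbon next to the ring methylene group. O3-C7 is a new bond between the nitrone oxygen and the alkene carbon next to the carbonyl group. C2-N6 drops to a single bond, and C8-C7 drops to a single bond. The product `C=CC[N:6]1[CH2:2][C@H:8]2COC(=O)[C@H:7]2[O:3]1` holds a new five-membered ring of N6, C2, C8, C7 and O3, and this ring shares C7 and C8 with the lactone; N6 keeps the allyl group, N6 and O3 are neutral as drawn, and C7 and C8 are now stereocentres, each with one hydrogen. Geometries from B3LYP-D3(BJ)/def2-SVP; on them electronic energies in the gas phase, barriers from the separated molecules. This step's numbers are for its exo transition state. This step's barrier reads 15.3 kcal/mol at B3LYP/def2-SVP and 7.0 kcal/mol at B3LYP-D3(BJ)/def2-SVP, a move by -8.3 kcal/mol. That move has a median of -8.6 kcal/mol in its class (299 steps computed alike) and runs from -10.1 kcal/mol to -7.3 kcal/mol in eight of ten: this step lies inside that span. In eight of ten or more of these steps the class's median, added to the barrier at B3LYP/def2-SVP, gave the barrier at B3LYP-D3(BJ)/def2-SVP to within 1.5 kcal/mol: on a next step of the class computed alike allow for that much. Tried on this step: 6.7 kcal/mol expected, 7.0 kcal/mol found at B3LYP-D3(BJ)/def2-SVP: off by 0.3 kcal/mol, inside the allowance.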